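The ring where the bonds change has five atoms, and I read them off the drawn step: `Clc1ccccc1[N:9]=[N+:8]=[N-:2].O=[N+]([O-])[C:5]1=[CH:1]CCC1>>O=[N+]([O-])[C@:5]12CCC[C@H:1]1[N:2]=[N:8][N:9]2c1ccccc1Cl`. N9, N8 and N2 are the azide chain. C5 and C1 are the two alkene carbons. C5 carries the nitro group, and C1 carries a hydrogen. The chlorophenyl ring sits on N9 on both sides of the arrow. Now I close the ring in my head. N9-C5 is a new bond. N2-C1 is a new bond. C5-C1 drops to a single bond. N9-N8 drops to a single bond. As drawn, from left to right, this step is a 1,3-dipolar cycloaddition of an azide to an alkene.

That settles the bonds, so I turn to the energy. How high is the barrier? From which point do I count it? How far does the number move when I change the method? And when I change the medium? I fix my convention now: what follows is electronic energy at ωB97M-V/def2-TZVP on geometries from B3LYP-D3(BJ)/def2-SVP in the gas phase, with each barrier counted from the separated molecules, wherever nothing else is named. The step has a 12.9 kcal/mol barrier at ωB97M-V/def2-TZVP//B3LYP-D3(BJ)/def2-SVP in the gas phase, in electronic energy, above the separated molecules.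

Next, the start of the count. The two molecules can also sit together in a complex at the reactant end of the path. I move my zero there. The same saddle point now carries a 21.8 kcal/mol barrier at ωB97M-V/def2-TZVP//B3LYP-D3(BJ)/def2-SVP in the gas phase, in electronic energy, above the complex of the two partners. How far apart do the two zeros lie? Counted from the complex of the two partners the barrier in electronic energy at B3LYP-D3(BJ)/def2-SVP in the gas phase is 11.5 kcal/mol higher than counted from the separated molecules. The depth of the complex is no sharp number here: in a double-zeta basis close partners borrow each other's basis functions, and that lowers both the complex and the transition state by a few kcal/mol against the separated molecules.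

Now I hold the geometries still and swap the method. The barrier in electronic energy above the separated molecules in the gas phase, always with the saddle point and the minima on both sides as optimised at B3LYP-D3(BJ)/def2-SVP, comes to 6.3 kcal/mol at B3LYP-D3(BJ)/def2-SVP, 17.2 kcal/mol at B3LYP/6-31G(d), 5.8 kcal/mol at B3LYP-D3(BJ)/6-31G(d) and 12.9 kcal/mol at ωB97M-V/def2-TZVP. I compare two of these with the method that made the geometries. Going from B3LYP-D3(BJ)/def2-SVP to B3LYP/6-31G(d)//B3LYP-D3(BJ)/def2-SVP, in electronic energy in the gas phase, raises the barrier, counted from the separated molecules, by 10.9 kcal/mol. Next, going from B3LYP-D3(BJ)/def2-SVP to B3LYP-D3(BJ)/6-31G(d)//B3LYP-D3(BJ)/def2-SVP, in electronic energy in the gas phase, moves the barrier, counted from the separated molecules, by 0.5 kcal/mol: the two values count as about the same.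

The medium comes last. I have two solvents, with two continuum models each. I take the first solvent. Going from the gas phase to a conductor-like polarizable continuum model of acetonitrile at B3LYP-D3(BJ)/def2-SVP, in electronic energy, raises the barrier, counted from the separated molecules, by 1.7 kcal/mol. With its second model, going from the gas phase to the SMD (solvation model based on density) continuum model of acetonitrile at B3LYP-D3(BJ)/def2-SVP, in electronic energy, moves the barrier, counted from the separated molecules, by 1.0 kcal/mol: the two values count as about the same. Now the other solvent. Going from the gas phase to a conductor-like polarizable continuum model of toluene at B3LYP-D3(BJ)/def2-SVP, in electronic energy, moves the barrier, counted from the separated molecules, by 0.9 kcal/mol: the two values count as about the same. With its second model, going from the gas phase to the SMD (solvation model based on density) continuum model of toluene at B3LYP-D3(BJ)/def2-SVP, in electronic energy, moves the barrier, counted from the separated molecules, by 0.9 kcal/mol: the two values count as about the same.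

Where does the step lead? The path has a -19.3 kcal/mol reaction energy at B3LYP-D3(BJ)/def2-SVP in the gas phase, in electronic energy, between the minima at the two ends of the path. It also has a -26.1 kcal/mol reaction energy at ωB97M-V/def2-TZVP//B3LYP-D3(BJ)/def2-SVP in the gas phase, in electronic energy, between the minima at the two ends of the path.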